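In `C[NH:2][CH2:7]/[N:8]=[C:4](/N)O>>C[NH:2][C@@:4](N)(O)[N:8]=[CH2:7]`, N2-C4 has to be made and C7-N2 has to be broken. This step is classed by the bonds that change in it: a carbon-nitrogen bond forms, a carbon-nitrogen bond breaks, a carbon-nitrogen single bond becomes a double bond and a carbon-nitrogen double bond becomes a single bond; the other members are steps that start from one molecule, taken from a public data set and computed anew, that share this pattern. The sorting looks at the changing bonds and at which of them share an atom, at nothing beyond in the molecule; the members hold up to 10 non-hydrogen atoms. The reactant is an open chain that runs from a methyl group through N2, C7 and N8 to C4. N2 is an amine nitrogen carrying that methyl group, one hydrogen and the methylene carbon C7. C7 bears two hydrogens and links N2 to N8. N8 carries no hydrogen and is joined to C4 by a double bond. Besides N8, C4 bears an amino group and a hydroxyl group. In the step, N2 leaves C7 and attaches to C4, the atom two bonds away along the chain through N8. In the same step, C4-N8 drops to a single bond and C7-N8 rises to a double bond. At the saddle point the reacting atoms N2, C4, N8 and C7 form a ring of four atoms. In the product, C7 is a terminal methylene group doubly bonded to N8, and C4 is a saturated carbon bearing N8, the methylamino nitrogen N2, the amino group and the hydroxyl group, a stereocentre with four different substituents. Barriers from the minimum at the reactant end of the path, in electronic energy, in the gas phase, on geometries optimised at B3LYP-D3(BJ)/def2-SVP. This step's barrier is 66.1 kcal/mol at M06-2X/def2-TZVP and 64.3 kcal/mol at ωB97M-V/def2-TZVP: it moves by -1.8 kcal/mol. The class's own record, 116 steps computed alike: a median move of -1.6 kcal/mol, eight of ten from -2.4 kcal/mol to -0.6 kcal/mol: this step lies inside that span. The barrier at ωB97M-V/def2-TZVP of a next step computed alike is estimated by its barrier at M06-2X/def2-TZVP with the class's median added, give or take 1.0 kcal/mol: the sum lay that near in eight of ten or more of the steps counted. On this step itself the barrier at M06-2X/def2-TZVP lies 1.8 kcal/mol from the one at ωB97M-V/def2-TZVP; the median added brings it to 64.5 kcal/mol, 0.2 kcal/mol away: within the allowance. The 116 steps counted include this step.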